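What does a reader need to know first about `C/[CH:7]=[CH:9]\N.C[NH:6][CH:8]=O>>C[C@H:7]([C@H:9](N)[CH:8]=O)[NH:6]C`? The forecaster reasoned that the amide bond of `CNC=O` would add across the double bond of `C/C=C\N` in one four-centre event. It pictured a four-membered arrangement in which orbital overlap should be poor. The forecaster argued that the nitrogen lone pair strengthens the amide bond through delocalisation into the carbonyl group, and that this delocalisation would have to be given up. The forecaster judged the polarities of the two partners to be mismatched, so it expected charge transfer to offer hardly any help. From these reasons the forecaster concluded that the barrier should be high. The forecaster thought that the amide bond would have to be substantially broken before the new bonds could be strong. It reasoned that the product should differ only slightly in energy from the reactants, so the transition state was expected to be central. The forecaster assumed that carbon-carbon contacts mature later, so it expected the new carbon-carbon distance to exceed the new carbon-nitrogen distance.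

What can be read from the drawn structures alone? In the reactants N6 is bonded to the formyl carbon C8, and C7 and C9 share a double bond, with the amino group on C9 and a methyl group on C7. In the product C8-C9 forms, N6-C7 forms, and N6-C8 breaks. The double bond C9-C7 drops to a single bond. The four reacting atoms make a ring of four at the saddle point. The product `CN[C@H](C)[C@H](N)C=O` is one molecule.

Whose numbers come next, and of what kind?

The RGD1 data set reports no path followed from this saddle point at a DFT level; it assigned the saddle point to this reaction with a trained classifier. The saddle point and the energies are the set's: electronic energies at B3LYP-D3/TZVP in the gas phase, each side as the set optimised it, each molecule on its own. Ours, at B3LYP-D3(BJ)/def2-SVP on the set's geometries, are the bond orders (Wiberg, IAO basis) and the IAO charges.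

How far apart are the reacting atoms at the saddle point? The calculation gives C8-C9 at 1.86 Å and N6-C7 at 2.10 Å and N6-C8 at 1.54 Å at the transition state. The forecaster's guess that the new carbon-carbon distance would exceed the new carbon-nitrogen distance does not hold. Distances alone say nothing on how much bonding there is, which is a question for the bond orders. The calculation gives a bond order of 0.53 for C8-C9 and a bond order of 0.36 for N6-C7. For the amide bond it gives a bond order of 0.84 for N6-C8, and for the former double bond a bond order of 1.24 for C9-C7.

How far has each bond come, counted as a share of its own change? On the carbon-carbon bond: C8-C9 stands at 55% of its change in bond order. On the two bonds at nitrogen: N6-C7 stands at 36% of its change in bond order, and N6-C8 stands at 33% of its change in bond order. Set side by side, C8-C9 is further along than N6-C7 at the transition state, and N6-C7 and N6-C8 are about equally far along at the transition state. The breaking of N6-C8 lags behind the forming of C8-C9, against the forecaster's guess that the amide bond would have to be substantially broken first. On the average: the three forming and breaking bonds have made 41% of their change in bond order on average at the transition state.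

Where does the charge sit in the four-membered ring? The calculation puts 0.27 e on C8 and -0.34 e on N6. On the two alkene carbons it puts 0.05 e on C7 and -0.12 e on C9.

How high is the saddle point? The calculation gives a 55.2 kcal/mol barrier above the separate reactants. What separates the two sides? The calculation gives a reaction energy of 4.6 kcal/mol. For the way back it gives a reverse barrier of 50.5 kcal/mol above the product.

Now each item in turn. On the height: the blind forecast of 60.0 kcal/mol for the barrier was 4.8 kcal/mol too high. On the carbon-carbon distance: the blind forecast of 2.10 Å for C8-C9 at the transition state was 0.24 Å too long. On the carbon-nitrogen distance: the forecast of 1.95 Å for N6-C7 was 0.15 Å too short, which counts as a hit. On the place of the saddle point between the two sides: the blind forecast that the transition state would be central holds: the saddle point is central.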